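`C[Si](C)(C)[C:8]1=[CH:4][CH:7]=[CH:3][CH2:5][S:2]1`

A trimethylsilyl group sits on C8 and two hydrogens sit on C5, and these two carbons are the ring neighbours of S2 in the reaction `C[Si](C)(C)[C:8]1=[CH:4][CH:7]=[CH:3][CH2:5][S:2]1>>C[Si](C)(C)[C:8](/[CH:4]=[CH:7]\[CH:3]=[CH2:5])=[S:2]`. The step drawn here, read from left to right, is a six-electron ring opening of a 2H-thiopyran, in which the bond from sulfur to the saturated ring carbon breaks, to an open-chain thiocarbonyl compound with a cis middle double bond. The reactant, `C[Si](C)(C)[C:8]1=[CH:4][CH:7]=[CH:3][CH2:5][S:2]1`, is a six-membered ring of one sulfur and five carbons. Around that ring, S2 is joined to C8, C8 to C4, C4 to C7, C7 to C3, C3 to C5, and C5 back to S2. C4-C8 and C3-C7 are the two ring double bonds, and each of C4, C7 and C3 bears one hydrogen. The product, `[CH2:5]=[CH:3]/[CH:7]=[CH:4]\[C:8](=[S:2])[Si](C)(C)C`, is an open chain that runs from S2 through C8, C4, C7 and C3 to C5, where a methylene group stands at the end. C8 is its thiocarbonyl carbon, bonded to S2, to C4 and to the silicon of the trimethylsilyl group. S2 has C8 as its only neighbour. S2-C5 is lost, and no bond joins a new pair of atoms. S2-C8 rises to a double bond, C7-C4 rises to a double bond, and C5-C3 rises to a double bond. C4-C8 drops to a single bond, and C3-C7 drops to a single bond. Each reaction energy is taken between the reactant and the product, each at its lowest located minimum; all energies are electronic energies in the gas phase; the two levels differ in how the energy is computed, not in the structures: the geometries are those of B3LYP-D3(BJ)/def2-SVP. The reaction energy of this step is 16.1 kcal/mol at B3LYP/def2-SVP, 17.7 kcal/mol at B3LYP-D3(BJ)/def2-SVP; the shift is +1.6 kcal/mol. For this class (290 counted steps), the same change of level shifts the reaction energy by +2.7 kcal/mol in the median, by +1.4 kcal/mol to +4.0 kcal/mol in eight of ten; this step is among those counted and lies inside that span. Given a further step of the class, add 2.7 kcal/mol to the value at B3LYP/def2-SVP, and the result estimates that step's reaction energy at B3LYP-D3(BJ)/def2-SVP, with a margin of 1.3 kcal/mol, as far as that span reaches from the median; it is the shift's spread that the margin measures: how near either level comes to the true value is another matter. For this step the rule yields 16.1 kcal/mol plus 2.7 kcal/mol, that is 18.8 kcal/mol; at B3LYP-D3(BJ)/def2-SVP the calculation gives 17.7 kcal/mol, 1.1 kcal/mol away, inside the margin.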